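The question is what barrier the step `N#Cc1cccc([C:7]2=[C:4](Cl)[C@H:1]3CC[C@@H:2]2[C:6]3=[O:9])c1>>N#Cc1cccc([C:7]2=[CH:2]CC[CH:1]=[C:4]2Cl)c1.[C-:6]#[O+:9]` has at each level of theory applied to it, and how far the levels differ for this one saddle point.

Two bonds have to break, C1-C6 and C2-C6, and no bond forms between atoms that are unbonded in the reactant. C1-C4 rises to a double bond, C7-C2 rises to a double bond, and C4-C7 drops to a single bond. C6-O9 rises to the triple bond of carbon monoxide. In the reactant, C6 is a carbonyl carbon that bridges C1 and C2, which stand in a ring of six carbons with C4, C7 and two methylene groups. C4 carries the chlorine, and C7 carries the benzene ring with the cyano group. As drawn, from left to right, this step is a cheletropic loss of carbon monoxide from a cyclic ketone to a diene.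

The saddle point of this step and the minima on both sides were optimised at B3LYP-D3(BJ)/def2-SVP, the geometry's own level. Every other level is a single point on those structures. Two things are open. What does each other level do to the barrier? And what barrier stands at each level? For the numbers that come next, unless something else is named, an energy here is an electronic energy at B3LYP-D3(BJ)/def2-SVP in the gas phase, and a barrier is counted from the reactant at its lowest located minimum.

Begin with the level that keeps the functional of the geometry's own level and carries another basis set. Set against B3LYP-D3(BJ)/def2-SVP, B3LYP-D3(BJ)/6-31G(d)//B3LYP-D3(BJ)/def2-SVP lowers the barrier, counted from the reactant at its lowest located minimum, by 1.6 kcal/mol, both in electronic energy in the gas phase. Then comes a level with another functional and another basis set. Set against B3LYP-D3(BJ)/def2-SVP, M06-2X/6-311+G(d,p)//B3LYP-D3(BJ)/def2-SVP moves the barrier, counted from the reactant at its lowest located minimum, by 0.2 kcal/mol, which counts as about the same, both in electronic energy in the gas phase. The third level keeps the basis set of the geometry's own level and carries another functional. Set against B3LYP-D3(BJ)/def2-SVP, ωB97X-D/def2-SVP//B3LYP-D3(BJ)/def2-SVP raises the barrier, counted from the reactant at its lowest located minimum, by 7.4 kcal/mol, both in electronic energy in the gas phase.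

Now the barriers, in the same order of levels. The starting value for the step is a 36.2 kcal/mol barrier in electronic energy above the reactant at its lowest located minimum at B3LYP-D3(BJ)/def2-SVP in the gas phase. The first single point brings a 34.6 kcal/mol barrier in electronic energy above the reactant at its lowest located minimum at B3LYP-D3(BJ)/6-31G(d)//B3LYP-D3(BJ)/def2-SVP in the gas phase. The second gives the saddle point a 35.9 kcal/mol barrier in electronic energy above the reactant at its lowest located minimum at M06-2X/6-311+G(d,p)//B3LYP-D3(BJ)/def2-SVP in the gas phase. The third assigns it a 43.5 kcal/mol barrier in electronic energy above the reactant at its lowest located minimum at ωB97X-D/def2-SVP//B3LYP-D3(BJ)/def2-SVP in the gas phase.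

What of the two ends of the step, the reactant on one side and the diene with carbon monoxide on the other? The calculation finds a reaction energy of 13.1 kcal/mol in electronic energy between the separate, relaxed molecules of the two sides at B3LYP-D3(BJ)/def2-SVP in the gas phase. The first single point brings a reaction energy of 13.0 kcal/mol in electronic energy between the separate, relaxed molecules of the two sides at B3LYP-D3(BJ)/6-31G(d)//B3LYP-D3(BJ)/def2-SVP in the gas phase. The second puts the step at a reaction energy of 7.5 kcal/mol in electronic energy between the separate, relaxed molecules of the two sides at M06-2X/6-311+G(d,p)//B3LYP-D3(BJ)/def2-SVP in the gas phase. The third puts it at a reaction energy of 16.4 kcal/mol in electronic energy between the separate, relaxed molecules of the two sides at ωB97X-D/def2-SVP//B3LYP-D3(BJ)/def2-SVP in the gas phase.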